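The forecaster thought at once of an intramolecular shift of a hydroxyl group. The structures themselves say as much. In `N/[C:1]([C:7](=[O:9])[OH:4])=[CH:6]/O` the hydroxyl oxygen O4 is bonded to the carboxyl carbon C7, and in `N[C:1](=[C:7]=[O:9])[CH:6](O)[OH:4]` it is bonded to C6, the carbon that already carries a hydroxyl group. C7-O4 breaks and C6-O4 forms. C1 bears the amino group and joins C7 to C6, so the reacting atoms C1, C7, O4 and C6 close a ring of four atoms at the transition state. No second molecule takes part.

The forecaster reasoned that such a migration would be intrinsically costly. It reasoned that the four-membered arrangement would force O4 to bridge two carbons held apart by C1, with very bent partial bonds. The lone pairs on oxygen were thought to be poorly oriented for the shift. The forecaster argued that the amino group would help the developing cumulated fragment somewhat. The forecaster reasoned that the starting acid should be stabilised by conjugation of amine, alkene and carboxyl group, and that the product should have this conjugation broken. From this the forecaster concluded that the product would lie above the reactant and that the climb would be large. The forecaster inferred that the transition state should lie past the midpoint. The new bond to C6 was expected to be fairly advanced there. The old bond to C7 was expected to be stretched beyond a normal single bond without being severed.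

The geometry comes next. The calculation finds that the path has a single stage, and the saddle point carries a single imaginary frequency of 487i cm-1. At that point the calculation gives 1.93 Å for C6-O4 and 1.55 Å for C7-O4 at the transition state. For reference, the calculation gives a C7-O4 distance of 1.38 Å at the reactant end of the path, and for the other bond it gives a C6-O4 distance of 1.40 Å at the product end of the path. Within the imaginary mode, C6-O4 makes up 79% of the stretching of the two forming and breaking bonds in the imaginary mode.

How far have the bonds changed at this point? A convention is needed: by bond order is meant the Wiberg bond order in the IAO basis, by charge the IAO charge, at B3LYP-D3(BJ)/def2-SVP. The calculation gives a C6-O4 bond order of 0.39 at the transition state and a C7-O4 bond order of 0.69. In terms of progress, the two forming and breaking bonds have made 36% of their change in bond order on average. The carbon frame is described by a C1-C6 bond order of 1.07 and a C7-C1 bond order of 1.33. For the degree to which the changes go along with one another, the calculation gives a synchronicity of 0.88 at the transition state.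

The charges describe the migrating oxygen and its two carbon partners. On the oxygen the calculation gives a charge of -0.49 e on O4 at the reactant end of the path and then a charge of -0.49 e on O4 at the transition state. The receiving carbon has a charge of 0.12 e on C6 at the reactant end of the path and a charge of 0.30 e on C6 at the transition state.

The question of height remains. On the energies a convention holds: unless something else is named, an energy here is an electronic energy at ωB97M-V/def2-TZVP on geometries from B3LYP-D3(BJ)/def2-SVP in the gas phase, and a barrier is counted from the minimum at the reactant end of the path. For the migration of O4 the calculation gives a barrier of 62.5 kcal/mol in electronic energy above the minimum at the reactant end of the path at ωB97M-V/def2-TZVP//B3LYP-D3(BJ)/def2-SVP in the gas phase. Across the whole step it gives a reaction energy of 30.4 kcal/mol in electronic energy between the minima at the two ends of the path at ωB97M-V/def2-TZVP//B3LYP-D3(BJ)/def2-SVP in the gas phase.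

The guesses can now be taken one by one. On the height: the blind forecast of 58.0 kcal/mol for the barrier in electronic energy above the minimum at the reactant end of the path at ωB97M-V/def2-TZVP//B3LYP-D3(BJ)/def2-SVP in the gas phase came out 4.5 kcal/mol too low. On the bond to C6: the blind forecast of 1.80 Å for C6-O4 at the transition state came out 0.13 Å too short, which counts as a hit. On the bond to C7: the forecast of 1.95 Å for C7-O4 came out 0.40 Å too long. On the place of the saddle point along the path: the blind forecast that the transition state would be late does not hold: this is an early transition state.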